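`CC(C)C/[N:1]=[C:8](\C)[O:3][C:2](C)=O`

An isobutyl group sits on N1, a methyl group sits on C8, and O3 links C8 to the acetyl carbon C2. The step as drawn is `CC(C)C/[N:1]=[C:8](\C)[O:3][C:2](C)=O>>CC(C)C[N:1]([C:2](C)=O)[C:8](C)=[O:3]`.

The step drawn here, read from left to right, is a Mumm rearrangement.

Which bonds change? N1-C2 forms and O3-C2 breaks, while C8-O3 rises to a double bond and C8-N1 drops to a single bond.

What should this cost? The forecaster reasoned that N1 would attack C2 through a cyclic arrangement of N1, C8, O3 and C2. It reasoned that O3 would avoid becoming a bad anion, since it would turn into a carbonyl oxygen at once. That cyclic arrangement should still cost energy, and the nitrogen lone pair would have to approach the carbonyl in the plane.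

What should the step release? The forecaster argued that the new carbon-oxygen double bond and carbon-nitrogen single bond would outweigh the bonds given up. It expected the nitrogen lone pair to be shared between two carbonyls. The two acetyl groups and the isobutyl group on N1 should take back some of that gain. The product should still lie below the reactant.

How high is the barrier? Unless something else is named, an energy here is an electronic energy at ωB97M-V/def2-TZVP on geometries from B3LYP-D3(BJ)/def2-SVP in the gas phase, and a barrier is counted from the reactant at its lowest located minimum. The saddle point stands at a barrier of 19.8 kcal/mol in electronic energy above the reactant at its lowest located minimum at ωB97M-V/def2-TZVP//B3LYP-D3(BJ)/def2-SVP in the gas phase. The blind forecast of 28.0 kcal/mol for the barrier in electronic energy above the reactant at its lowest located minimum at ωB97M-V/def2-TZVP//B3LYP-D3(BJ)/def2-SVP in the gas phase came out 8.2 kcal/mol too high.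

Does that figure depend on the kind of energy? With zero-point energy the calculation arrives at a barrier of 18.8 kcal/mol in electronic energy with zero-point energy above the reactant at its lowest located minimum at ωB97M-V/def2-TZVP//B3LYP-D3(BJ)/def2-SVP in the gas phase. Enthalpy comes next, as a barrier of 18.6 kcal/mol in enthalpy above the reactant at its lowest located minimum at ωB97M-V/def2-TZVP//B3LYP-D3(BJ)/def2-SVP in the gas phase.

The free energy of activation is the difference in Gibbs free energy between the saddle point and the reactant, the quantity that enters the rate of a step. Its harmonic form comes to a barrier of 19.3 kcal/mol in free energy (harmonic, 1 atm) above the reactant at its lowest located minimum at ωB97M-V/def2-TZVP//B3LYP-D3(BJ)/def2-SVP in the gas phase. Treating the low modes after Grimme yields a barrier of 19.2 kcal/mol in free energy (low modes after Grimme, 1 atm) above the reactant at its lowest located minimum at ωB97M-V/def2-TZVP//B3LYP-D3(BJ)/def2-SVP in the gas phase. The other standard state brings a barrier of 19.3 kcal/mol in free energy (harmonic, 1 M) above the reactant at its lowest located minimum at ωB97M-V/def2-TZVP//B3LYP-D3(BJ)/def2-SVP in the gas phase, and with the Grimme treatment a barrier of 19.2 kcal/mol in free energy (low modes after Grimme, 1 M) above the reactant at its lowest located minimum at ωB97M-V/def2-TZVP//B3LYP-D3(BJ)/def2-SVP in the gas phase.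

Does the count have another starting point? Here the path supplies a barrier of 16.2 kcal/mol in electronic energy above the minimum at the reactant end of the path at ωB97M-V/def2-TZVP//B3LYP-D3(BJ)/def2-SVP in the gas phase.

Where does the step lead? The calculation finds a -15.0 kcal/mol reaction energy in electronic energy between the separate, relaxed molecules of the two sides at ωB97M-V/def2-TZVP//B3LYP-D3(BJ)/def2-SVP in the gas phase. The blind forecast of -17.0 kcal/mol for the reaction energy in electronic energy between the separate, relaxed molecules of the two sides at ωB97M-V/def2-TZVP//B3LYP-D3(BJ)/def2-SVP in the gas phase came out 2.0 kcal/mol too low, which counts as a hit. The path shows a -18.6 kcal/mol reaction energy in electronic energy between the minima at the two ends of the path at ωB97M-V/def2-TZVP//B3LYP-D3(BJ)/def2-SVP in the gas phase. The geometries also carry a -21.1 kcal/mol reaction energy in electronic energy between the minima at the two ends of the path at B3LYP-D3(BJ)/def2-SVP in the gas phase.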